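Look at the drawing with me and read off what sits at the reacting atoms: `[O:5]=[CH2:6].C=C=[CH:9][OH:7]>>[OH:5][CH3:6].C=C=[C:9]=[O:7]`. On the left you have formaldehyde, with O5 doubly bonded to C6 and two further hydrogens on C6, and a hydroxyallene, whose end carbon C9 carries H9 and the hydroxyl group O7-H7 and is doubly bonded to the middle carbon of a three-carbon chain ending in a methylene group. A class here gathers steps in which the same bonds change; in this step a carbon-hydrogen bond forms, a hydrogen-oxygen bond forms, a carbon-hydrogen bond breaks, a hydrogen-oxygen bond breaks, a carbon-oxygen single bond becomes a double bond and a carbon-oxygen double bond becomes a single bond; its fellow members are steps that start from two molecules, from a public data set, recomputed here. Membership goes by the changing bonds and by which of them share an atom, not by what else the molecules bear; the largest member has 9 non-hydrogen atoms. What does formaldehyde take from its partner? You can count it off: two hydrogens, one from carbon and one from oxygen. H9 moves from C9 to C6, so H9-C9 breaks and C6-H9 forms. H7 moves from O7 to O5, so H7-O7 breaks and O5-H7 forms. In the same step, C9-O7 rises to a double bond and C6-O5 drops to a single bond. What shape do the reacting atoms take at the saddle point? They form a ring of six atoms: C6, H9, C9, O7, H7 and O5. And what do you find on the right? You find methanol, with three hydrogens on C6 and the former H7 on O5, and a chain of three carbons and O7 joined by double bonds throughout, with no hydrogen left on C9. Barriers from the separated molecules, in electronic energy, in the gas phase, on geometries optimised at B3LYP-D3(BJ)/def2-SVP. This step's barrier reads 26.4 kcal/mol at B3LYP/def2-SVP and 23.8 kcal/mol at B3LYP-D3(BJ)/def2-SVP, a move by -2.6 kcal/mol. That move has a median of -4.2 kcal/mol in its class (30 steps computed alike) and runs from -5.1 kcal/mol to -3.3 kcal/mol in eight of ten: this step lies over the upper end of that span. Take the barrier at B3LYP/def2-SVP of a next step computed alike and add the median of its class; the barrier at B3LYP-D3(BJ)/def2-SVP should lie within 0.9 kcal/mol of that: in the class itself that held for eight of ten or more of the steps. This step's own barriers, 26.4 kcal/mol at B3LYP/def2-SVP and 23.8 kcal/mol at B3LYP-D3(BJ)/def2-SVP, differ by 2.6 kcal/mol; with the median added the sum reads 22.2 kcal/mol and misses by 1.6 kcal/mol: outside the allowance. This step is itself among the 30 steps counted. With the geometries unchanged, a better level, ωB97M-V/def2-TZVP, gives this step a barrier of 33.9 kcal/mol.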